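We start at the reactant end of the path, with both molecules as drawn and every bond in its place: `CC[N:4]=[N+:7]=[N-:1].CC(C)N(C)[C:3]#[N:6]>>CC[n:4]1[n:7][n:1][n:6][c:3]1N(C)C(C)C`. The step drawn here, read from left to right, is a 1,3-dipolar cycloaddition of an organic azide to a cyano group.

Let us read the left side slowly. In the azide, N4 carries the ethyl group and is joined to N7, and N7 is joined to the terminal N1. N7 bears the formal positive charge and N1 the formal negative one. In the partner, C3 is joined to N6 by a triple bond, and C3 also carries a nitrogen that bears a methyl group and an isopropyl group.

Now the right side. The ring drawn there has five atoms: N4, N7, N1, N6 and C3. The ethyl group stays on N4, and the substituted amino group stays on C3. Two new bonds close this ring, N4-C3 and N1-N6, so the two outer nitrogens of the azide each find a partner in the cyano group. No hydrogen moves and no atom leaves, so everything on the left reappears on the right. N4-N7 and N7-N1 stay in the ring, and so does C3-N6, which is triple on the left and a ring bond on the right.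

Two conventions go on the board. The level is B3LYP-D3(BJ)/def2-SVP in the gas phase, the energies are given in electronic energy and a barrier is counted from the complex of the two partners, unless something else is named. By bond order is meant the Wiberg bond order in the IAO basis.

Let us take the atom pairs N4 with C3 and N1 with N6, the ones to watch along the path: once 4% of the stretch of the path in which the bonds change lies behind, the electronic energy at B3LYP-D3(BJ)/def2-SVP in the gas phase has come to 16.9 kcal/mol above the complex of the two partners; N4-C3 measures 2.33 Å (bond order 0.09), N1-N6 measures 2.48 Å (0.06).

Where does the transition state lie? The transition state is reached at 38% of the stretch of the path in which the bonds change. What do the same two pairs show at that point? Once 38% of the stretch of the path in which the bonds change lies behind, the electronic energy at B3LYP-D3(BJ)/def2-SVP in the gas phase has come to 26.8 kcal/mol above the complex of the two partners; N4-C3 measures 1.95 Å (bond order 0.39), N1-N6 measures 2.14 Å (0.34).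

What climb does that make? The calculation gives a barrier of 26.8 kcal/mol at B3LYP-D3(BJ)/def2-SVP in the gas phase, in electronic energy, above the complex of the two partners. Right beside it we set a barrier of 29.6 kcal/mol at ωB97M-V/def2-TZVP//B3LYP-D3(BJ)/def2-SVP in the gas phase, in electronic energy, above the complex of the two partners.

How far have the bond changes come at the transition state? Judged by how far the bond changes have come at the transition state, 29% on average (under 40% early, over 60% late), the transition state is early; the per cent of the stretch says where it lies on the way, which is another measure. Along the path the bonds change in one stage.

Where do N4 and C3, and N1 and N6, stand at the close of the stretch? Once 100% of the stretch of the path in which the bonds change lies behind, the electronic energy at B3LYP-D3(BJ)/def2-SVP in the gas phase has come to 19.8 kcal/mol below the complex of the two partners; N4-C3 measures 1.39 Å (bond order 1.16), N1-N6 measures 1.40 Å (1.22).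

The point at 100% of that stretch is not the path's end: its energy stands 6.6 kcal/mol above the minimum at the product end of the path. The calculation finds a reaction energy of -26.4 kcal/mol at B3LYP-D3(BJ)/def2-SVP in the gas phase, in electronic energy, between the minima at the two ends of the path.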